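The forecaster could see the structures and the bonds that change, but it could see no number of the calculation. The reaction as drawn is `C=[C:5]([O:8]O)[CH2:4][O:3]C>>C=[C:5]([O:3]C)[CH2:4][O:8]O`. In the reactant, C4 is a methylene carbon bearing the methoxy oxygen O3, and its neighbour C5 is an alkene carbon bearing the hydroperoxy oxygen O8. C4-O3 and C5-O8 break, while C4-O8 and C5-O3 form, and the two oxygens trade carbons.

The forecaster reasoned that both groups would swap places in one event. The forecaster pictured a four-membered arrangement in which each oxygen would be bonded in part to both carbons. The forecaster argued that overlap in such an arrangement should be poor, since two sigma bonds would have to break and two to form while the carbon skeleton stayed nearly unchanged. Some help was expected from the double bond at C5, whose pi system the bridging oxygens might lean on. Lone pair repulsion between O3 and O8 should add to the cost, with the two oxygens forced close together. The forecaster concluded that these effects would fix the height of the barrier. The forecaster reasoned that the swap was nearly symmetric in bond type, so the transition state should sit close to the midpoint of the path. The forecaster expected both partial bonds at C4 to be stretched to a similar extent. It reasoned that the forming C4-O8 should be slightly the longer of the pair.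

Energies come next. Energies are given in electronic energy at B3LYP-D3(BJ)/def2-SVP in the gas phase, unless something else is named, and a barrier is counted from the minimum at the reactant end of the path. For the swap the calculation gives a barrier in electronic energy above the minimum at the reactant end of the path at B3LYP-D3(BJ)/def2-SVP in the gas phase that comes to 97.8 kcal/mol. The blind forecast of 50.0 kcal/mol for the barrier in electronic energy above the minimum at the reactant end of the path at B3LYP-D3(BJ)/def2-SVP in the gas phase lies 47.8 kcal/mol under the calculated value. The exchange of the two groups carries a 0.1 kcal/mol reaction energy in electronic energy between the minima at the two ends of the path at B3LYP-D3(BJ)/def2-SVP in the gas phase. The optimised saddle point has a single imaginary frequency of 884i cm-1, and the path runs in one stage.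

The geometry starts at C4, where the breaking bond is traced from C4-O3 at 1.40 Å at the reactant end of the path to C4-O3 at 1.83 Å at the transition state. The forecast of 1.95 Å for C4-O3 is 0.12 Å longer than the calculated value and counts as a hit. The new bond at the same carbon has C4-O8 at 1.41 Å at the product end of the path and C4-O8 at 1.94 Å at the transition state. The forecast of 2.05 Å for C4-O8 is 0.11 Å longer than the calculated value and counts as a hit. At C5, the bond that breaks shows C5-O8 at 1.38 Å at the reactant end of the path and C5-O8 at 2.07 Å at the transition state. The bond that forms there shows C5-O3 at 1.37 Å at the product end of the path and C5-O3 at 1.93 Å at the transition state. Across the ring of four atoms, C5-O8 at the transition state, 2.07 Å, is longer than C4-O3, 1.83 Å. Of the two new bonds, C4-O8 at the transition state, 1.94 Å, and C5-O3, 1.93 Å, are about the same.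

The motion across the saddle point involves all four bonds. At C4, C4-O8 makes up 31% of the stretching of the four forming and breaking bonds in the imaginary mode, and C4-O3 makes up 30% of the stretching of the four forming and breaking bonds in the imaginary mode. At C5, C5-O3 makes up 21% of the stretching of the four forming and breaking bonds in the imaginary mode, and C5-O8 makes up 19% of the stretching of the four forming and breaking bonds in the imaginary mode.

Electronic structure gives the remaining view of the saddle point. The bond orders are of Wiberg's kind, in the IAO basis and the charges are IAO charges. The two new bonds carry a C4-O8 bond order of 0.36 at the transition state and a C5-O3 bond order of 0.37. For the two old bonds, the bond order of C4-O3 at the transition state, 0.45, is larger than that of C5-O8, 0.29. On the oxygens, O3 shows a charge of -0.38 e on O3 at the reactant end of the path beside a charge of -0.46 e on O3 at the transition state. O8 shows a charge of -0.20 e on O8 at the reactant end of the path beside a charge of -0.37 e on O8 at the transition state.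

How far each bond has come is the last question. C4-O3 has made 55% of its change in bond order, and C5-O8 has made 74% of its change in bond order. C4-O8 has made 35% of its change in bond order, and C5-O3 has made 34% of its change in bond order. The four forming and breaking bonds have made 50% of their change in bond order on average. The blind forecast that the transition state would be central holds: this is a central transition state.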